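`Cl[C:5]1=[CH:9][CH:8]=[CH:2]C1.N#C[C:6]#[CH:1]`

Two new carbon-carbon bonds have to be made here: C5-C6 forms and C2-C1 forms. Nothing is broken outright. The rest is a reshuffling of multiple bonds, which can be read straight from `Cl[C:5]1=[CH:9][CH:8]=[CH:2]C1.N#C[C:6]#[CH:1]>>N#C[C:6]1=[CH:1][C@@H:2]2C[C@@:5]1(Cl)[CH:9]=[CH:8]2`.

The ring compound `Cl[C:5]1=[CH:9][CH:8]=[CH:2]C1` is a five-membered carbocycle with two double bonds and one methylene group. C5 carries the chlorine, and C2 is the other end of the four-carbon chain C5, C9, C8, C2. The partner `N#C[C:6]#[CH:1]` is an alkyne with a cyano group on C6 and a hydrogen on C1. As the new bonds close, C5-C9 drops to a single bond, C8-C2 drops to a single bond, and C9-C8 rises to a double bond. In the alkyne, the triple bond C6-C1 is left as a double bond. The product `N#C[C:6]1=[CH:1][C@H:2]2[CH:8]=[CH:9][C@:5]1(Cl)C2` is bicyclic, with the methylene group as the bridge between C2 and C5. The chlorine sits on bridgehead C5, right beside the carbon that bears the cyano group.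

At the saddle point the reacting atoms form a ring of six atoms. The saddle point and the minima on both sides of it were optimised at B3LYP-D3(BJ)/def2-SVP in the gas phase. All other levels are single points on those same structures.

What a chemist wants to know next is plain. How high is the barrier for this step? How different is the number when another level is named beside it? And how much energy does the step release at each of these levels?

A word on conventions: what follows is electronic energy at B3LYP-D3(BJ)/def2-SVP in the gas phase wherever nothing else is named, with each barrier counted from the separated molecules.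

For the climb to the saddle point, the barrier in electronic energy above the separated molecules in the gas phase, always with the saddle point and the minima on both sides as optimised at B3LYP-D3(BJ)/def2-SVP, comes to 10.0 kcal/mol at B3LYP-D3(BJ)/def2-SVP, 13.1 kcal/mol at B3LYP-D3(BJ)/def2-TZVP, 10.0 kcal/mol at PBE0-D3(BJ)/def2-TZVP, 15.2 kcal/mol at ωB97X-D/def2-SVP and 18.1 kcal/mol at ωB97X-D/def2-TZVP.

Now the reaction energies, in the same order of levels. The geometry's own level yields a reaction energy of -37.1 kcal/mol in electronic energy between the separate, relaxed molecules of the two sides at B3LYP-D3(BJ)/def2-SVP in the gas phase. Next comes a reaction energy of -30.9 kcal/mol in electronic energy between the separate, relaxed molecules of the two sides at B3LYP-D3(BJ)/def2-TZVP//B3LYP-D3(BJ)/def2-SVP in the gas phase. The third entry is a reaction energy of -42.0 kcal/mol in electronic energy between the separate, relaxed molecules of the two sides at PBE0-D3(BJ)/def2-TZVP//B3LYP-D3(BJ)/def2-SVP in the gas phase. After that stands a reaction energy of -42.9 kcal/mol in electronic energy between the separate, relaxed molecules of the two sides at ωB97X-D/def2-SVP//B3LYP-D3(BJ)/def2-SVP in the gas phase. The series closes with a reaction energy of -36.9 kcal/mol in electronic energy between the separate, relaxed molecules of the two sides at ωB97X-D/def2-TZVP//B3LYP-D3(BJ)/def2-SVP in the gas phase.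

That leaves the shifts of the barrier against the level of the geometry. To begin, in electronic energy in the gas phase, the change from B3LYP-D3(BJ)/def2-SVP to B3LYP-D3(BJ)/def2-TZVP//B3LYP-D3(BJ)/def2-SVP raises the barrier, counted from the separated molecules, by 3.1 kcal/mol. Then, in electronic energy in the gas phase, the change from B3LYP-D3(BJ)/def2-SVP to PBE0-D3(BJ)/def2-TZVP//B3LYP-D3(BJ)/def2-SVP moves the barrier, counted from the separated molecules, by 0.0 kcal/mol, which counts as about the same. Further, in electronic energy in the gas phase, the change from B3LYP-D3(BJ)/def2-SVP to ωB97X-D/def2-SVP//B3LYP-D3(BJ)/def2-SVP raises the barrier, counted from the separated molecules, by 5.2 kcal/mol. Finally, in electronic energy in the gas phase, the change from B3LYP-D3(BJ)/def2-SVP to ωB97X-D/def2-TZVP//B3LYP-D3(BJ)/def2-SVP raises the barrier, counted from the separated molecules, by 8.1 kcal/mol.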